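`[H]/N=[C:9]([C:4](=O)O)\[C:3](N)=[CH:6]/C`

The ring of atoms in which the bonds change has four members at the saddle point, C4, C9, C3 and C6, labelled in the reaction `[H]/N=[C:9]([C:4](=O)O)\[C:3](N)=[CH:6]/C>>C[CH:6]([C:4](=O)O)[C:3](N)=[C:9]=N`. In this step a carbon-carbon bond forms, a carbon-carbon bond breaks, a carbon-carbon single bond becomes a double bond and a carbon-carbon double bond becomes a single bond; the steps of its class, steps that start from one molecule, taken from two public data sets and computed anew, all share this pattern of bonds between the same elements. The class takes in which changing bonds share an atom and leaves out all else in a structure; in size the members go up to 10 non-hydrogen atoms. The reactant holds these atoms as a chain, C4, C9, C3, C6, with C4 and C6 at its two ends and no bond between them as drawn. C4 is the carbon of a carboxyl group, with one double-bonded oxygen and one hydroxyl group. C9 is an imine carbon: it has a double bond to a nitrogen bearing one hydrogen, and single bonds to C4 and to C3. C3 bears an amino group and has a double bond to C6. C6 bears a methyl group and one hydrogen. In the step, C4-C6 forms and C4-C9 breaks, while C9-C3 rises to a double bond and C3-C6 drops to a single bond. The product is a ketenimine: C9 stands between two double bonds, one to C3 and one to its nitrogen, and C6 has four single bonds, to C4, C3, the methyl group and its hydrogen. Measured from the minimum at the reactant end of the path, the two barriers share one level, B3LYP-D3(BJ)/def2-SVP in the gas phase, which also gave geometries and harmonic frequencies; in this class one molecule passes through the saddle point. No vibration is ever at rest; what all of them keep at absolute zero is the zero-point energy, and its change enters the barrier. -3.1 kcal/mol: that is the correction of this step, whose barrier is 76.6 kcal/mol in electronic energy and 73.5 kcal/mol with zero-point energy. The class is counted over 812 steps: their median correction is -2.6 kcal/mol, and four in five of them fall between -3.5 kcal/mol and -1.4 kcal/mol; the step told here lies inside that range. For a further step of the class: its electronic barrier less 2.6 kcal/mol, margin 1.2 kcal/mol: enough in at least four of five counted steps. On this step the rule predicts 74.0 kcal/mol, the calculation finds 73.5 kcal/mol, 0.5 kcal/mol away, inside the margin.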